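Which groups sit on the reacting atoms? I read them off the drawing: `C[C:3](=[CH2:4])[CH:1]=[O:5].c1coc([CH:9]=[CH2:8])c1>>C[C:3]1=[CH:1][O:5][CH2:8][C@@H:9](c2ccco2)[CH2:4]1`. C3 carries a methyl group. It stands between the methylene end C4 and the carbonyl carbon C1. O5 is the carbonyl oxygen on C1. In the other partner, C9 carries the furan ring. C8 is the methylene end of the vinyl group. That settles who is who.

Now the bonds. C4-C9 forms. O5-C8 forms. C1-O5 drops to a single bond. C3-C1 rises to a double bond. C4-C3 drops to a single bond. C9-C8 drops to a single bond. The product holds a ring of six atoms, and oxygen is one of them. As drawn, from left to right, this step is a hetero-Diels-Alder reaction of a heterodiene with an alkene.

Next, the forecast made from these structures. The forecaster reasoned that C4 would be the electrophilic end of the heterodiene. It reasoned that charge developing at C9 would spread into the furan ring. So C4-C9 should form ahead of O5-C8, and the oxygen end should close once that charge had built up; here the forecaster mistook the site of the charge, since forming C4-C9 first would put it on C8, out of conjugation with the furan ring. The forecaster judged that a zwitterion would be no true minimum; a single stage should therefore run through one saddle point. It reasoned that a matched pairing with an activated alkene should keep the barrier down, but was probably mistaken to take this pairing as matched, since C4 bonds to C9 rather than to the more nucleophilic C8. The forecaster expected a transition state that would be central overall.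

Now the calculation. Unless something else is named, barriers are counted from the complex of the two partners and given in electronic energy, in the gas phase, at B3LYP-D3(BJ)/def2-SVP. The transition state computed for this step is the exo one. The charges are IAO charges and the bond orders are of Wiberg's kind, in the IAO basis. I watch C4-C9 and O5-C8 along the path. 4% into the stretch of the path in which the bonds change, the electronic energy at B3LYP-D3(BJ)/def2-SVP in the gas phase stands at 13.4 kcal/mol above the complex of the two partners; C4-C9 is 2.62 Å long (bond order 0.05), O5-C8 is 2.43 Å long (0.06).

Where does the transition state lie? The transition state lies at 52% of the stretch of the path in which the bonds change.

How high is the climb? The calculation gives a 32.2 kcal/mol barrier in electronic energy above the complex of the two partners at ωB97M-V/def2-TZVP//B3LYP-D3(BJ)/def2-SVP in the gas phase. The path's own profile has a 27.8 kcal/mol barrier in electronic energy above the complex of the two partners at B3LYP-D3(BJ)/def2-SVP in the gas phase. The blind forecast of 21.0 kcal/mol for the barrier in electronic energy above the complex of the two partners at B3LYP-D3(BJ)/def2-SVP in the gas phase proved 6.8 kcal/mol too low.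

I commit to the shape of the path next. The blind forecast that the path would run in one stage holds: the path has a single stage. As to the place of the saddle point, the blind forecast that the transition state would be central holds: the two forming bonds have made 43% of their change in bond order at the transition state, on average: by that measure (under 40% early, over 60% late) it is central; where it lies on the way, in per cent of the stretch, is another measure.

Do C4-C9 and O5-C8 change one after the other? C4-C9 has made half of its change by 56% of the stretch of the path in which the bonds change. O5-C8 has made half of its change by 57% of that stretch. On the matter of sequence, the blind forecast that C4-C9 would change before O5-C8 along the path does not hold: along the path C4-C9 and O5-C8 change together.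

I return to C4 and C9, and to O5 and C8. 97% into the stretch of the path in which the bonds change, the electronic energy at B3LYP-D3(BJ)/def2-SVP in the gas phase stands at 3.9 kcal/mol below the complex of the two partners; C4-C9 is 1.65 Å long (bond order 0.92), O5-C8 is 1.56 Å long (0.89). From the point at 97% of that stretch the energy has 17.5 kcal/mol yet to fall to the minimum at the product end of the path. The step has a reaction energy of -21.4 kcal/mol in electronic energy between the minima at the two ends of the path at B3LYP-D3(BJ)/def2-SVP in the gas phase.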